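At the reactant end of the path stand the two molecules on the left of this reaction: `COC(=O)[N-:6]/[N+:3](C)=[N:9]/C.c1csc([C:5]#[CH:1])c1>>COC(=O)[N:6]1[N:3](C)[N:9](C)[C:5](c2cccs2)=[CH:1]1`. As drawn, from left to right, this step is a 1,3-dipolar cycloaddition of an azimine to an alkyne. The azimine is a chain of three nitrogens, N6, N3 and N9. N6 carries the methoxycarbonyl group and the formal negative charge. N3 carries a methyl group and the formal positive charge. N9, joined to N3 by a double bond, carries the second methyl group. The alkyne has its thiophene ring on C5 and its hydrogen on C1.

On the right of the reaction, two bonds form, N9-C5 and N6-C1, so a ring closes. That five-membered ring of the drawn product runs N6, N3, N9, C5, C1 and back to N6. N9-N3 drops to a single bond, C5-C1 is a triple bond on the left and a double bond on the right, and the formal charges on N6 and N3 are gone. Each substituent stays where it was: the thiophene ring stands on the ring carbon bonded to N9, the hydrogen on the ring carbon bonded to N6, and all three ring nitrogens keep their groups. No bond is drawn as breaking.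

Energies and distances come from the calculation. What follows is electronic energy at B3LYP-D3(BJ)/def2-SVP in the gas phase wherever nothing else is named, with each barrier counted from the complex of the two partners. By bond order is meant the Wiberg bond order in the IAO basis. Along the path the bonds change in one stage.

Where on the path does the transition state lie? The transition state comes at 38% of the stretch of the path in which the bonds change, and judged by how far the bond changes have come, the transition state is early. How high does it stand? The calculation finds a barrier of 14.5 kcal/mol in electronic energy above the complex of the two partners at B3LYP-D3(BJ)/def2-SVP in the gas phase. Beside it stands a barrier of 17.7 kcal/mol in electronic energy above the complex of the two partners at ωB97M-V/def2-TZVP//B3LYP-D3(BJ)/def2-SVP in the gas phase.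

The pairs to watch on the path are N9 with C5 and N6 with C1. How long are N9-C5 and N6-C1 on the product side of the transition state? 48% into the stretch of the path in which the bonds change, the electronic energy at B3LYP-D3(BJ)/def2-SVP in the gas phase stands at 12.9 kcal/mol above the complex of the two partners; N9-C5 is 2.18 Å long (bond order 0.38), N6-C1 is 1.91 Å long (0.53). How do N9-C5 and N6-C1 stand towards the close of that stretch? 96% into that stretch the energy stands at -28.8 kcal/mol; N9-C5 is 1.56 Å long (bond order 0.96), N6-C1 is 1.48 Å long (0.97).

The point at 96% of that stretch is not the path's end: its energy stands 26.6 kcal/mol above the minimum at the product end of the path. For the step as a whole, the calculation gives a reaction energy of -55.4 kcal/mol in electronic energy between the minima at the two ends of the path at B3LYP-D3(BJ)/def2-SVP in the gas phase.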